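`C1C[N+:3]([O-:7])=[CH:8]C1.CC(C)[C:2]#[C:4]C`

What does replacing the isopropyl group on C2 by a 3-pyridyl group do to the addition of a cyclic nitrone across an internal alkyne?

As drawn, the isopropyl member is `C1C[N+:3]([O-:7])=[CH:8]C1.CC(C)[C:2]#[C:4]C>>CC(C)[C:2]1=[C:4](C)[O:7][N:3]2CCC[C@H:8]21`. The nitrone `[O-:7][N+:3]1=[CH:8]CCC1` is the same in both members. In the alkyne C2 carries the isopropyl group and C4 a methyl group. The other member's alkyne is `C[C:4]#[C:2]c1cccnc1`, with the 3-pyridyl ring on C2 and the methyl group still on C4. Two bonds form: C8-C2 and O7-C4. The varied group therefore sits directly on an atom that gains a bond.

From these structures one would expect the 3-pyridyl member to have the lower barrier. The forecaster reasoned that conjugation with the alkyne would lower its unoccupied orbital, and that the ring would stabilize the developing transition state. An isopropyl group should raise that orbital and should offer no conjugation. The forecaster argued that a flat ring would add little cost at the forming C8-C2 bond, while the branched isopropyl group would hinder that approach. The forecaster guessed a size for the gap as well.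

The setting, unless another is named: electronic energy, ωB97M-V/def2-TZVP//B3LYP-D3(BJ)/def2-SVP, the gas phase, with a barrier measured from the separated molecules. The blind forecast that the 3-pyridyl member would have the lower barrier holds: the barrier in electronic energy above the separated molecules at ωB97M-V/def2-TZVP//B3LYP-D3(BJ)/def2-SVP in the gas phase for the isopropyl member, 14.7 kcal/mol, is higher than that for the 3-pyridyl member, 11.0 kcal/mol. As for the size, the blind forecast of 3.5 kcal/mol for the gap by which the 3-pyridyl member would lie below the other, both barriers taken in electronic energy above the separated molecules at ωB97M-V/def2-TZVP//B3LYP-D3(BJ)/def2-SVP in the gas phase, came out 0.2 kcal/mol too small, which counts as a hit. The barrier in electronic energy above the separated molecules at ωB97M-V/def2-TZVP//B3LYP-D3(BJ)/def2-SVP in the gas phase of the 3-pyridyl member lies 3.7 kcal/mol below that of the isopropyl member.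

Now the transition states. In each member the reacting atoms C8, C2, C4, O7 and N3 form a ring of five atoms. By bond order is meant the Wiberg bond order in the IAO basis, at B3LYP-D3(BJ)/def2-SVP. The transition state is early in both members. For the bond at the varied carbon and for the forming bonds as a set, the two members are about the same in the mean share of their change in bond order that the two forming bonds have made, the share of its change in bond order that C8-C2 has made and the synchronicity, all at the transition state. The remaining bond is O7-C4, on the carbon that bears the methyl group: the share of its change in bond order that O7-C4 has made at the transition state of the isopropyl member, 29%, is smaller than that at the transition state of the 3-pyridyl member, 35%.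

The step ends at `CC1=C(C(C)C)[C@@H]2CCCN2O1` for the isopropyl member and at `CC1=C(c2cccnc2)[C@H]2CCCN2O1` for the 3-pyridyl member. Between these ends and the starting molecules, the reaction energy in electronic energy between the separate, relaxed molecules of the two sides at ωB97M-V/def2-TZVP//B3LYP-D3(BJ)/def2-SVP in the gas phase for the 3-pyridyl member, -50.4 kcal/mol, is lower than that for the isopropyl member, -48.1 kcal/mol.

The method used for the geometries has its own pair of barriers: the barrier in electronic energy above the separated molecules at B3LYP-D3(BJ)/def2-SVP in the gas phase for the isopropyl member, 10.0 kcal/mol, is higher than that for the 3-pyridyl member, 6.8 kcal/mol.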